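Two bonds have to break in `CO[C:7]1=[C:8](C(F)(F)F)[N:3](C)[C:1](=[O:5])[C:9]1=O>>CO[C:7](/[C:8](C(F)(F)F)=[N:3]/C)=[C:9]=O.[C-:1]#[O+:5]`: N3-C1 and C1-C9. The step drawn here, read from left to right, is a loss of carbon monoxide from a pyrrole-2,3-dione to an imidoylketene. On the left stands a five-membered ring of N3, C1, C9, C7 and C8. N3 carries a methyl group, C8 the trifluoromethyl group and C7 a methoxy group, while C1 and C9 each carry a carbonyl oxygen, O5 being the one on C1. Cutting N3-C1 and C1-C9 takes C1 out of the ring along with O5, and these two atoms leave as carbon monoxide. C1-O5 is drawn double in the ring and triple in carbon monoxide. What remains is an open chain running from N3 through C8 and C7 to C9. N3-C8 rises to a double bond, C7-C8 drops to a single bond, and C9-C7 rises to a double bond. C9 ends up doubly bonded both to C7 and to its own oxygen. How high does the saddle point between these two sides lie, and how far does that number differ from one level of theory to another? What does the reaction energy come to at each level?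

The saddle point and the minima on both sides were optimised at B3LYP-D3(BJ)/def2-SVP in the gas phase, and each other level enters as a single-point energy on those structures. What follows is electronic energy at B3LYP-D3(BJ)/def2-SVP in the gas phase, with each barrier counted from the reactant at its lowest located minimum, wherever nothing else is named. The calculation assigns the saddle point a barrier of 51.7 kcal/mol above the reactant at its lowest located minimum, in electronic energy at B3LYP-D3(BJ)/def2-SVP in the gas phase. Four other levels stand beside this one. The first single-point level returns a barrier of 52.2 kcal/mol above the reactant at its lowest located minimum, in electronic energy at B3LYP/def2-SVP//B3LYP-D3(BJ)/def2-SVP in the gas phase. The second gives a barrier of 49.0 kcal/mol above the reactant at its lowest located minimum, in electronic energy at B3LYP/6-31G(d)//B3LYP-D3(BJ)/def2-SVP in the gas phase. The third yields a barrier of 60.4 kcal/mol above the reactant at its lowest located minimum, in electronic energy at PBE0-D3(BJ)/def2-SVP//B3LYP-D3(BJ)/def2-SVP in the gas phase. The fourth comes to a barrier of 52.2 kcal/mol above the reactant at its lowest located minimum, in electronic energy at ωB97X-D/6-311+G(d,p)//B3LYP-D3(BJ)/def2-SVP in the gas phase.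

The end points of the step come next, in the same order of levels. The geometry's own level assigns the step a 46.0 kcal/mol reaction energy between the separate, relaxed molecules of the two sides, in electronic energy at B3LYP-D3(BJ)/def2-SVP in the gas phase. The first single-point level returns a 42.3 kcal/mol reaction energy between the separate, relaxed molecules of the two sides, in electronic energy at B3LYP/def2-SVP//B3LYP-D3(BJ)/def2-SVP in the gas phase. The second gives a 39.1 kcal/mol reaction energy between the separate, relaxed molecules of the two sides, in electronic energy at B3LYP/6-31G(d)//B3LYP-D3(BJ)/def2-SVP in the gas phase. The third yields a 55.1 kcal/mol reaction energy between the separate, relaxed molecules of the two sides, in electronic energy at PBE0-D3(BJ)/def2-SVP//B3LYP-D3(BJ)/def2-SVP in the gas phase. The fourth comes to a 39.4 kcal/mol reaction energy between the separate, relaxed molecules of the two sides, in electronic energy at ωB97X-D/6-311+G(d,p)//B3LYP-D3(BJ)/def2-SVP in the gas phase.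

The shifts of the barrier against the geometry's own level remain, again in that order of levels. For the first single-point level, set against B3LYP-D3(BJ)/def2-SVP, B3LYP/def2-SVP//B3LYP-D3(BJ)/def2-SVP moves the barrier, counted from the reactant at its lowest located minimum, by 0.5 kcal/mol: the two values count as about the same; both barriers are in electronic energy in the gas phase. For the second, set against B3LYP-D3(BJ)/def2-SVP, B3LYP/6-31G(d)//B3LYP-D3(BJ)/def2-SVP lowers the barrier, counted from the reactant at its lowest located minimum, by 2.7 kcal/mol; both barriers are in electronic energy in the gas phase. For the third, set against B3LYP-D3(BJ)/def2-SVP, PBE0-D3(BJ)/def2-SVP//B3LYP-D3(BJ)/def2-SVP raises the barrier, counted from the reactant at its lowest located minimum, by 8.7 kcal/mol; both barriers are in electronic energy in the gas phase. For the fourth, set against B3LYP-D3(BJ)/def2-SVP, ωB97X-D/6-311+G(d,p)//B3LYP-D3(BJ)/def2-SVP moves the barrier, counted from the reactant at its lowest located minimum, by 0.5 kcal/mol: the two values count as about the same; both barriers are in electronic energy in the gas phase.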